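A drawing can vouch for some things, so start there. In `COC[C:9]1=[CH:8][C@@H:6]2O[C@H:2]1[CH:3]=[CH:7]2` the methoxymethyl group sits on C9, and C9 is joined to C8 by a double bond. The other neighbour of C9 is the bridgehead C2, and the oxygen links C2 to the second bridgehead, C6. C3 and C7 share the other double bond, with C3 on C2 and C7 on C6. Each of C2, C3, C6, C7 and C8 carries one hydrogen, so the methoxymethyl group is the one substituent near the reacting atoms.

The step as drawn is `COC[C:9]1=[CH:8][C@@H:6]2O[C@H:2]1[CH:3]=[CH:7]2>>COC[c:9]1[cH:8][cH:6]o[cH:2]1.[CH:7]#[CH:3]`.

As drawn, from left to right, this step is a retro-Diels-Alder loss of an alkyne from a 7-oxanorbornadiene to a furan.

Two bonds must break, C6-C7 and C2-C3. On the right of the arrow, C6-C8 and C9-C2 gain double-bond character and C8-C9 drops to a single bond. C3-C7 becomes the triple bond of the departing alkyne. A drawing says nothing about energy, and it says nothing about which bond moves when.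

What might one expect from these structures alone? The forecaster expected a central transition state. It reasoned that forming the furan ring should keep the transition state from lying late. It reasoned further that breaking two carbon-carbon single bonds and making a triple bond should be a substantial reorganization. The path was expected to run as one concerted event through one transition state. The forecaster reasoned that the methoxymethyl group on C9 should make the two breaking bonds slightly unequal. The forecaster expected C2-C3 to change ahead of C6-C7 because stretching C2-C3 should leave C2 allylic to the double bond between C9 and C8. That position, the forecaster reasoned, should gain slight extra stabilization from the group on C9, but this is probably mistaken: C9 is the middle carbon of that allyl unit, where such a group helps less than it would at an end. As to height, the forecaster reasoned from energies of related steps and named a value.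

Four questions go to the calculation: how high the top stands, where it lies, whether the two bonds part in sequence, and how many stages the path has. What must be settled before any number can be read?

What follows is electronic energy at B3LYP-D3(BJ)/def2-SVP in the gas phase wherever nothing else is named, with each barrier counted from the minimum at the reactant end of the path. The bond orders are of Wiberg's kind, in the IAO basis.

What do the two breaking bonds look like near the start of the stretch? At 3% of the stretch of the path in which the bonds change the electronic energy at B3LYP-D3(BJ)/def2-SVP in the gas phase is 5.5 kcal/mol above the minimum at the reactant end of the path, with C6-C7 at 1.69 Å (bond order 0.90), C2-C3 at 1.64 Å (0.91).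

Where, then, is the top of the climb? The transition state lies at 52% of the stretch of the path in which the bonds change. What does the molecule show there? The same two bonds carry the answer. At 52% of the stretch of the path in which the bonds change the electronic energy at B3LYP-D3(BJ)/def2-SVP in the gas phase is 37.1 kcal/mol above the minimum at the reactant end of the path, with C6-C7 at 2.19 Å (bond order 0.38), C2-C3 at 2.13 Å (0.40).

How high is that top when it is stated as a barrier? The calculation gives a barrier in electronic energy above the minimum at the reactant end of the path at B3LYP-D3(BJ)/def2-SVP in the gas phase that comes to 37.1 kcal/mol. Beside it stands a barrier in electronic energy above the minimum at the reactant end of the path at ωB97M-V/def2-TZVP//B3LYP-D3(BJ)/def2-SVP in the gas phase that comes to 41.9 kcal/mol.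

On the height, the blind forecast of 27.0 kcal/mol for the barrier in electronic energy above the minimum at the reactant end of the path at B3LYP-D3(BJ)/def2-SVP in the gas phase was 10.1 kcal/mol too low. The blind forecast that the transition state would be central holds: judged by how far the bond changes have come, the transition state is central.

Do the two bonds part one after the other? A single snapshot at the top cannot settle that, so each bond needs a position of its own on the path. C6-C7 is half changed at 45% of the stretch of the path in which the bonds change. C2-C3 is half changed at 46% of that stretch. At the transition state, C6-C7 and C2-C3 are about equally far along. Concerning the sequence, the blind forecast that C2-C3 would change before C6-C7 along the path does not hold: along the path C6-C7 and C2-C3 change together.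

How many stages are there? The forecast that the path would run in one stage holds: the path runs in one stage.

One more look is owed to the far side of the top. What remains of the two bonds there? At 75% of the stretch of the path in which the bonds change the electronic energy at B3LYP-D3(BJ)/def2-SVP in the gas phase is 30.7 kcal/mol above the minimum at the reactant end of the path, with C6-C7 at 2.42 Å (bond order 0.14), C2-C3 at 2.36 Å (0.15). At 75% of that stretch the path is not yet at its end: the energy there lies 21.7 kcal/mol above the minimum at the product end of the path. The step shows a reaction energy of 9.0 kcal/mol in electronic energy between the minima at the two ends of the path at B3LYP-D3(BJ)/def2-SVP in the gas phase.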